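`C[C@H:4]([C:7](CC#N)=[O:6])[Si:2](C)(C)C`

What stands around the atoms that must react? C4 carries a methyl group, a hydrogen and Si2, which bears three methyl groups of its own. C4 is joined to the carbonyl carbon C7, and C7 carries O6 and a cyanomethyl group. The reaction as drawn is `C[C@H:4]([C:7](CC#N)=[O:6])[Si:2](C)(C)C>>C/[CH:4]=[C:7](\CC#N)[O:6][Si:2](C)(C)C`. The step drawn here, read from left to right, is a 1,3-shift of a silyl group from carbon to oxygen. The drawing demands this much: the Si2-C4 bond breaks, the Si2-O6 bond forms, C4-C7 rises to a double bond and C7-O6 drops to a single bond.

What barrier should these structures lead one to? The forecaster pictured silicon bridging C4 and O6 at the saddle point. It reasoned that the three methyl groups on silicon would offer that bridge no strong support. It thought the methyl group on C4 would mildly ease the departure of silicon. The forecaster argued that the cyanomethyl group on C7 would weaken O6 as a donor and push the barrier slightly upward. The forecaster judged that the barrier would stand well above a simple bond rotation and still not be prohibitive. For the overall energy, the forecaster reasoned that a stronger silicon-oxygen bond would replace a silicon-carbon bond. It expected the trade of a carbonyl pi bond for a carbon-carbon pi bond to cost some of that gain back. It judged that the step would still run clearly downhill.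

A number needs its convention first: energies are given in electronic energy at ωB97M-V/def2-TZVP//B3LYP-D3(BJ)/def2-SVP in the gas phase, unless something else is named, and a barrier is counted from the reactant at its lowest located minimum. How high, then, is the saddle point? The calculation gives a barrier in electronic energy above the reactant at its lowest located minimum at ωB97M-V/def2-TZVP//B3LYP-D3(BJ)/def2-SVP in the gas phase that comes to 31.9 kcal/mol. The blind forecast of 36.0 kcal/mol for the barrier in electronic energy above the reactant at its lowest located minimum at ωB97M-V/def2-TZVP//B3LYP-D3(BJ)/def2-SVP in the gas phase came out 4.1 kcal/mol too high.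

Is bare electronic energy the right quantity to quote? Adding zero-point energy yields a barrier in electronic energy with zero-point energy above the reactant at its lowest located minimum at ωB97M-V/def2-TZVP//B3LYP-D3(BJ)/def2-SVP in the gas phase that comes to 30.8 kcal/mol. Going from electronic energy to electronic energy with zero-point energy at B3LYP-D3(BJ)/def2-SVP in the gas phase lowers the barrier, counted from the reactant at its lowest located minimum, by 1.1 kcal/mol. The enthalpy of activation is the enthalpy of the saddle point minus that of the reactant. The next figure is a barrier in enthalpy above the reactant at its lowest located minimum at ωB97M-V/def2-TZVP//B3LYP-D3(BJ)/def2-SVP in the gas phase that comes to 30.6 kcal/mol. Going from electronic energy to enthalpy at B3LYP-D3(BJ)/def2-SVP in the gas phase lowers the barrier, counted from the reactant at its lowest located minimum, by 1.3 kcal/mol. What of free energy? The harmonic treatment brings a barrier in free energy (harmonic, 1 atm) above the reactant at its lowest located minimum at ωB97M-V/def2-TZVP//B3LYP-D3(BJ)/def2-SVP in the gas phase that comes to 31.2 kcal/mol. Going from electronic energy to free energy (harmonic, 1 atm) at B3LYP-D3(BJ)/def2-SVP in the gas phase moves the barrier, counted from the reactant at its lowest located minimum, by 0.7 kcal/mol, which counts as about the same. The treatment of the low modes brings a barrier in free energy (low modes after Grimme, 1 atm) above the reactant at its lowest located minimum at ωB97M-V/def2-TZVP//B3LYP-D3(BJ)/def2-SVP in the gas phase that comes to 31.1 kcal/mol. The standard state comes next, with a barrier in free energy (harmonic, 1 M) above the reactant at its lowest located minimum at ωB97M-V/def2-TZVP//B3LYP-D3(BJ)/def2-SVP in the gas phase that comes to 31.2 kcal/mol and a barrier in free energy (low modes after Grimme, 1 M) above the reactant at its lowest located minimum at ωB97M-V/def2-TZVP//B3LYP-D3(BJ)/def2-SVP in the gas phase that comes to 31.1 kcal/mol.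

And if the geometries stay while the method changes? On the geometries optimised at B3LYP-D3(BJ)/def2-SVP, the saddle point's and those of the minima on both sides, the barrier in electronic energy above the reactant at its lowest located minimum in the gas phase comes to 34.9 kcal/mol at B3LYP-D3(BJ)/def2-SVP, 36.0 kcal/mol at M06-2X/6-311+G(d,p), 34.4 kcal/mol at M06-2X/6-31G(d), 32.8 kcal/mol at M06-2X/def2-TZVP and 31.9 kcal/mol at ωB97M-V/def2-TZVP. How far does each method move from the level of the geometries? Going from B3LYP-D3(BJ)/def2-SVP to M06-2X/6-311+G(d,p)//B3LYP-D3(BJ)/def2-SVP, in electronic energy in the gas phase, raises the barrier, counted from the reactant at its lowest located minimum, by 1.1 kcal/mol. Going from B3LYP-D3(BJ)/def2-SVP to M06-2X/6-31G(d)//B3LYP-D3(BJ)/def2-SVP, in electronic energy in the gas phase, moves the barrier, counted from the reactant at its lowest located minimum, by 0.5 kcal/mol, which counts as about the same. Going from B3LYP-D3(BJ)/def2-SVP to M06-2X/def2-TZVP//B3LYP-D3(BJ)/def2-SVP, in electronic energy in the gas phase, lowers the barrier, counted from the reactant at its lowest located minimum, by 2.1 kcal/mol.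

Where does the step lead? The path shows a reaction energy of -11.4 kcal/mol in electronic energy between the minima at the two ends of the path at B3LYP-D3(BJ)/def2-SVP in the gas phase. The calculation adds a reaction energy of -13.5 kcal/mol in electronic energy between the minima at the two ends of the path at ωB97M-V/def2-TZVP//B3LYP-D3(BJ)/def2-SVP in the gas phase. The step also has a reaction energy of -11.0 kcal/mol in electronic energy between the separate, relaxed molecules of the two sides at ωB97M-V/def2-TZVP//B3LYP-D3(BJ)/def2-SVP in the gas phase. The blind forecast of -19.0 kcal/mol for the reaction energy in electronic energy between the separate, relaxed molecules of the two sides at ωB97M-V/def2-TZVP//B3LYP-D3(BJ)/def2-SVP in the gas phase came out 8.0 kcal/mol too low.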